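`Cl[C:6]1=[CH:5][CH:1]=[CH:3]C1.N#C[C:9]#[CH:2]>>N#C[C:9]1=[CH:2][C@@H:3]2C[C@@:6]1(Cl)[CH:5]=[CH:1]2`

`C[C:6]1=[CH:5][CH:1]=[CH:3]C1.N#C[C:9]#[CH:2]>>C[C@:6]12C[C@H:3]([CH:1]=[CH:5]1)[CH:2]=[C:9]2C#N`

Each of the two reactions drawn here, read from left to right, is a Diels-Alder reaction with an alkyne as the dienophile.

The one change between the two structures is the group on C6: a chlorine atom in the chloro member, a methyl group in the methyl member. In each member this group sits on a cyclopentadiene ring. The ring holds two double bonds, C6-C5 and C1-C3, linked by the single bond C5-C1, and a methylene carbon closes the ring between C3 and C6. The partner in both reactions is the same alkyne, with its triple bond between C9 and C2, a cyano group on C9 and a hydrogen on C2.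

Two new bonds form, C6-C9 and C3-C2, and they close a new six-membered ring. No bond breaks. C6-C5 drops to a single bond, C1-C3 drops to a single bond, C5-C1 rises to a double bond, and the triple bond C9-C2 becomes a double bond. The changed group sits directly on a reacting atom: C6 gains the new bond to C9 and keeps its chlorine or methyl. Each product is a bicyclic norbornadiene with C6 and C3 as bridgeheads, linked by the methylene carbon, by C5-C1 and by C9-C2. The cyano group stays on C9, right beside the bridgehead that carries the changed group.

The zero of both barriers is the separated molecules; every barrier below is an electronic energy at B3LYP-D3(BJ)/def2-SVP; no lower barrier is named where the two lie within 1.0 kcal/mol; the energies in both media rest on the geometries optimised in the gas phase.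

In the gas phase the barrier is 10.0 kcal/mol for the chloro member and 7.1 kcal/mol for the methyl member; between the two lies a gap of 2.9 kcal/mol, the methyl member being the lower.

In a conductor-like polarizable continuum model of toluene the calculation gives 9.4 kcal/mol for the chloro member and 6.8 kcal/mol for the methyl member; the gap is 2.6 kcal/mol, and the lower barrier is the methyl member's.

The change from the gas phase to the conductor-like model of toluene moves the chloro member's barrier by -0.6 kcal/mol and the methyl member's by -0.3 kcal/mol; the gap, the methyl member's barrier less the chloro member's, goes from -2.9 kcal/mol to -2.6 kcal/mol: a move of 0.3 kcal/mol.

Taking the counted pairs of the class together, 66 pairs of 88 reactions, a gap moves by 0.2 kcal/mol in the median where a barrier moves by 0.6 kcal/mol (sizes alone), and by 0.4 kcal/mol or less in eight pairs of ten; counted over the 43 pairs whose gap is called in the gas phase: the same order in the conductor-like model of toluene in 42, the other order in none, too close to call in 1; the count takes in this pair too.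

If a further pair of this class is in question, the gap in the gas phase stands for the gap in the conductor-like model of toluene, give or take 0.4 kcal/mol in eight cases of ten; against a gap's 0.2 kcal/mol, a barrier's own median move is 0.6 kcal/mol: twice as much or more; the 0.4 kcal/mol comes from the spread of the gaps' moves and says nothing of the error of the continuum model.

The gap of this pair moves by 0.3 kcal/mol, which lies within the 0.4 kcal/mol that covers eight cases of ten; the methyl member has the lower barrier in the gas phase and in the conductor-like model of toluene alike: the order holds.

How often such an estimate holds was counted on some computed cases of the class; for further cases it may hold less often.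

Outside that comparison, on the same geometries, the more reliable ωB97M-V/def2-TZVP gives gas-phase barriers of 17.2 kcal/mol for the chloro member and 15.7 kcal/mol for the methyl member.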